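`[CH:9]#[N+:8][CH2-:4].CC(C)(Br)[CH:2]=[O:5]`

One group separates the two reactions: the atom C9 bears a hydrogen in the hydrogen member, `[CH:9]#[N+:8][CH2-:4]`, and a methyl group in the methyl member, `C[C:9]#[N+:8][CH2-:4]`. Everything else is held fixed, including the partner `CC(C)(Br)[CH:2]=[O:5]`. The hydrogen member is drawn as `[CH:9]#[N+:8][CH2-:4].CC(C)(Br)[CH:2]=[O:5]>>CC(C)(Br)[C@@H:2]1[CH:9]=[N:8][CH2:4][O:5]1`, and the methyl member as `C[C:9]#[N+:8][CH2-:4].CC(C)(Br)[CH:2]=[O:5]>>CC(C)(Br)[C@@H:2]1[C:9](C)=[N:8][CH2:4][O:5]1`. In both, C9-C2 forms and C4-O5 forms in the same step, N8-C9 drops to a double bond, and C2-O5 drops to a single bond. The drawn product of the hydrogen member, `CC(C)(Br)[C@@H:2]1[CH:9]=[N:8][CH2:4][O:5]1`, has a five-membered ring. The varied group sits directly on a reacting atom, one that gains a bond; the methylene end C4, which gains the other new bond, carries two hydrogens in both members.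

What does this one substitution do to the barrier? What happens at C9-C2, the bond on the substituted atom, and what happens at C4-O5? And where does the step end?

The barrier comes first. What follows is electronic energy at ωB97M-V/def2-TZVP on geometries from B3LYP-D3(BJ)/def2-SVP in the gas phase wherever nothing else is named, with each barrier counted from the separated molecules. For this pair, going from the hydrogen member to the methyl member lowers the barrier in electronic energy above the separated molecules at ωB97M-V/def2-TZVP//B3LYP-D3(BJ)/def2-SVP in the gas phase by 2.5 kcal/mol, from -1.6 kcal/mol to -4.1 kcal/mol.

Now the transition states themselves, each member in turn. Bond orders are Wiberg bond orders in the IAO basis and charges are IAO charges, at B3LYP-D3(BJ)/def2-SVP. The transition state is early in both members. The substitution sits on C9. The next bond to ask about is C9-C2, taken against C4-O5. At the transition state of the hydrogen member, C9-C2 is further along than C4-O5. Turning to the methyl group on C9, at the transition state of the methyl member, C9-C2 is further along than C4-O5. Placed side by side, the two members are about the same in the share of its change in bond order that C9-C2 has made, the share of its change in bond order that C4-O5 has made, the charge on C4, the charge on C2 and the charge on O5, all at the transition state.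

That leaves C9, the atom that carries the change, where the charge on C9 at the transition state of the methyl member, 0.08 e, is more positive than that at the transition state of the hydrogen member, -0.07 e.

At the end of the step, the reaction energy in electronic energy between the separate, relaxed molecules of the two sides at ωB97M-V/def2-TZVP//B3LYP-D3(BJ)/def2-SVP in the gas phase for the hydrogen member, -63.2 kcal/mol, is higher than that for the methyl member, -64.8 kcal/mol. The barrier can also be read from the calculation that supplied the geometries. The barrier in electronic energy above the separated molecules at B3LYP-D3(BJ)/def2-SVP in the gas phase for the hydrogen member, -2.8 kcal/mol, is higher than that for the methyl member, -5.7 kcal/mol.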